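`[Pd+:3](<-[OH:4][B-:6](O)(O)[c:1]1ccc(cc1)F)(<-[P:2](C1CCCCC1)(C1CCCCC1)C1CCCCC1)[c:5]1c(C(c2ccccc2)=O)sc(N2CCCC2)n1`

Around Pd3 sit a phosphine, a thiazole ring bound through C5, and the oxygen O4, which carries the arrow to the metal and also a bond to B6. The palladium aryl boronate complex reacts as `[Pd+:3](<-[OH:4][B-:6](O)(O)[c:1]1ccc(cc1)F)(<-[P:2](C1CCCCC1)(C1CCCCC1)C1CCCCC1)[c:5]1c(C(c2ccccc2)=O)sc(N2CCCC2)n1>>[Pd:3](<-[OH:4][B:6](O)O)(<-[P:2](C1CCCCC1)(C1CCCCC1)C1CCCCC1)([c:1]1ccc(cc1)F)[c:5]1nc(N2CCCC2)sc1C(=O)c1ccccc1`. The phosphine is tricyclohexylphosphine, bound through P2. Its cyclohexyl rings all hang from the phosphorus atom and take no part in the drawn change. The thiazole ring bears a benzoyl group on the carbon beside C5 and a pyrrolidine ring, attached through nitrogen, on the carbon between ring sulfur and ring nitrogen. Boron B6 holds hydroxy groups, O4 and a para-fluorophenyl group. At the start C1 is bound to B6 and already reaches the fourth site on Pd3. The step is an aryl transfer from boron to palladium (a transmetalation). The fluorophenyl group is the one that moves, while the thiazole ring and the phosphine keep their attachments. In the end form, palladium holds both aryl groups, and boric acid stays attached through O4, with the formal charges on Pd3 and B6 gone. Behind the coordinates and energies stands OrbMol v2 (a neural network potential). The drawing leaves several questions open. How do the atoms on Pd3 stand at the saddle point? How far has the aryl group travelled from boron to metal by then? Do the other bonds to palladium respond? What does the transfer cost in energy, and where does it end?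

At the saddle point the four atoms on Pd3 pair off, C1 across from P2 and O4 across from C5. At the saddle point Pd3-C1 is 2.18 Å; it is 2.44 Å before the step and 2.06 Å after the step. Before the step C1-B6 is 1.65 Å, at the transition state 2.06 Å. The bond Pd3-C1 is completed, and C1-B6 is lost. Before the step Pd3-O4 is 2.12 Å, at the saddle point 2.15 Å. Pd3-C5 is 1.96 Å at all three points. At the saddle point Pd3-P2 reads 2.33 Å; it is 2.27 Å before the step and 2.40 Å after the step. The angle C5-Pd3-O4 moves from 172° through 169° in the transition structure to 174°. The potential was fitted to ωB97M-V/def2-TZVPD. The energies belong to the same three points as these geometries. The measure is gas-phase electronic energy, from the starting form. The path from the boronate complex crosses a saddle point 13.1 kcal/mol above the start. The path was followed from one initial conformer. The step ends 5.7 kcal/mol below its start. The same profile gives 18.8 kcal/mol for the reverse step. Just this one step of the cycle was calculated.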